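For the step `C(C(=C)[C@H]1[C@@](C)(C[C@@H]([C@H]2[C@H](C)C(O[C@H]12)=O)O)[CH:6]=[CH2:2])O.[C:3](#[N+:4][O-:5])C1CCCCC1>>[O:5]1[N:4]=[C:3]([CH2:2][C@H:6]1[C@@]1(C)[C@@H]([C@@H]2[C@H]([C@@H](C(O2)=O)C)[C@H](C1)O)C(=C)CO)C1CCCCC1`, how large is the barrier, and how long are the two new bonds at the transition state?

The forecaster thought that the alkene was unactivated and that neither partner would gain much from polar stabilisation. The forecaster was shown the structures, the bonds that change, the method and the questions, and no number.

The drawing shows a cycloaddition of a nitrile oxide to a terminal alkene.

In the reactants C2 and C6 make up the vinyl group of the substrate, C6 is bonded to a quaternary ring carbon, and C3 bears the cyclohexyl ring of the nitrile oxide. In the product C2-C3 and C6-O5 are new bonds, C2-C6 turns into a single bond, and the C3-N4 triple bond turns into a double bond.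

The forecaster reasoned that the cost of the barrier would lie largely in bending the linear dipole and distorting the alkene. It argued that the methyl group and the ring substituents near C6 should add a further penalty around O5. The forecaster judged that C2 would remain open and that the cyclohexyl group on C3 would have only a modest influence. The forecaster assumed that dispersion contact between the substrate and the cyclohexyl ring in the gas phase would offset part of these costs. The forecaster concluded with a single figure for the barrier.

The forecaster expected C2-C3 to be the shorter of the two new bonds at the transition state. It reasoned that the terminal carbon would be reached most easily and that this bond would gain more from orbital overlap. It thought that the quaternary centre beside C6 would stretch C6-O5 further. The forecaster guessed a length for each bond.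

Now to the calculated step. The origin of the energies and structures is OrbMol v2 (a neural network potential). The potential aims to copy ωB97M-V/def2-TZVPD. Energies and geometries both carry a correction from a small network trained on like steps at the potential's target DFT level. Barriers are counted from the isolated molecules, as gas-phase electronic energy.

The calculated step has a 10.2 kcal/mol barrier. The blind forecast of 12.0 kcal/mol for the barrier lay 1.8 kcal/mol too high. The overall step carries a reaction energy that comes to -51.9 kcal/mol, between the separate, relaxed molecules of both sides. The barrier comes from one starting conformer.

GFN2-xTB yielded the Wiberg bond orders and the charges. The two new bonds appear as C2-C3 with a bond order of 0.26 at the saddle and C6-O5 with a bond order of 0.18. The bonds of the vinyl group and the nitrile oxide unit appear as C2-C6 with a bond order of 1.70, C3-N4 with a bond order of 2.12 and N4-O5 with a bond order of 1.35.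

In the product the carbon-carbon bond shows a C2-C3 length of 1.51 Å at the path's product end, against C2-C3 measuring 2.18 Å at the transition state. The forecast of 2.25 Å for C2-C3 turned out 0.07 Å too long. The carbon-oxygen bond has C6-O5 measuring 1.45 Å at the path's end and C6-O5 measuring 2.31 Å at the saddle point. The guess of 2.38 Å for C6-O5 lay 0.07 Å too long.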